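Let us put `C[C:5](C)([CH2:8][O:6]N)[N:9]=O` on the board and begin where the forecaster began. The forecaster pictured a fragmentation through a small ring of reacting atoms. We can read those atoms straight off the drawing: the quaternary carbon C5 with its two methyl groups and the nitroso nitrogen N9, the methylene carbon C8 next to it, and the aminooxy oxygen O6 on C8. On the product side we have `[CH2:8]=[C:5](C)C` and `N[O:6][N:9]=O`. That tells us what must happen: C5-N9 breaks, C8-O6 breaks, and O6-N9 forms, while C5-C8 rises to a double bond.

Now the reasoning toward a barrier. The forecaster argued that the reorganising electrons of such a small cyclic arrangement could not all be placed in a bonding way at once. The climb should therefore be a costly one, the forecaster thought. Against that it set two things that would ease the cost. The forecaster judged the bond from a tertiary carbon to a nitroso nitrogen to be intrinsically weak and easy to stretch. It reasoned that the two methyl groups on the quaternary carbon would steady whatever character develops there as that bond lengthens. The forecaster also thought that the lone pairs on the aminooxy oxygen could reach for the nitroso nitrogen.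

For the geometry, the forecaster expected the weak bond to nitrogen to be the more stretched of the two cleavages. The stronger bond to oxygen should, it thought, be stretched by a smaller amount. With both cleavages partial and the new bond only partly made, the forecaster concluded that the saddle point should lie midway along the path.

So much for the view from the structures alone. We turn to the optimised saddle point, where the four reacting atoms C5, C8, O6 and N9 make up the ring, and we go round it bond by bond. We start at the nitroso end. The calculation has C5-N9 at 1.52 Å at the reactant end of the path, and then C5-N9 at 2.16 Å at the transition state. On this distance, the forecast of 2.15 Å for C5-N9 came out 0.01 Å too short, which counts as a hit. Next we walk over to the methylene end. There we find C8-O6 at 1.41 Å at the reactant end of the path and C8-O6 at 2.02 Å at the transition state. The forecast of 1.95 Å for C8-O6 came out 0.07 Å too short, which counts as a hit. The closing contact of the ring stands with O6-N9 at 1.92 Å, on its way to O6-N9 at 1.42 Å at the product end of the path.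

Lengths alone do not tell us how much bonding is left, so we want bond orders, and a word on what they are: the bond orders are of Wiberg's kind, in the IAO basis and the charges are IAO charges, at B3LYP-D3(BJ)/def2-SVP. For the two cleaving bonds, the bond order of C5-N9 at the transition state, 0.33, and that of C8-O6, 0.33, are about the same. The new bond shows an O6-N9 bond order of 0.50 at the transition state, and between the two carbons there is a C5-C8 bond order of 1.40. Put as progress, on average the three forming and breaking bonds stand at 60% of their change in bond order. Where the saddle point sits on the path: the blind forecast that the transition state would be central holds: the saddle point is central.

We can also ask what the ring is doing as it crosses the top. The vibrational analysis yields a single imaginary frequency of 436i cm-1, and of the stretching of the three forming and breaking bonds in the imaginary mode, C8-O6 makes up 63%. As for the course of the whole event, the path runs in one stage.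

What remains is the energy, and before we write any of it on the board we fix the convention: barriers are counted from the minimum at the reactant end of the path; unless something else is named they are given in electronic energy, in the gas phase, at ωB97M-V/def2-TZVP//B3LYP-D3(BJ)/def2-SVP. From end to end, the fragmentation comes with a reaction energy of 17.0 kcal/mol in electronic energy between the minima at the two ends of the path at ωB97M-V/def2-TZVP//B3LYP-D3(BJ)/def2-SVP in the gas phase. For the climb itself the computed profile has a barrier of 64.2 kcal/mol in electronic energy above the minimum at the reactant end of the path at ωB97M-V/def2-TZVP//B3LYP-D3(BJ)/def2-SVP in the gas phase. Against this height, the blind forecast of 52.0 kcal/mol for the barrier in electronic energy above the minimum at the reactant end of the path at ωB97M-V/def2-TZVP//B3LYP-D3(BJ)/def2-SVP in the gas phase came out 12.2 kcal/mol too low.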